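`CC(=O)[N-:9]/[N+:7](C)=[N:2]/C(F)F.Cl[C:8]#[CH:1]>>CC(=O)[N:9]1[N:7](C)[N:2](C(F)F)[C:8](Cl)=[CH:1]1`

`CC(=O)[N-:9]/[N+:7](C)=[N:2]/C1CC1.Cl[C:8]#[CH:1]>>CC(=O)[N:9]1[N:7](C)[N:2](C2CC2)[C:8](Cl)=[CH:1]1`

Each of the two reactions drawn here, read from left to right, is a 1,3-dipolar cycloaddition of an azimine to an alkyne.

In both reactions the alkyne partner is the same: a terminal alkyne with chlorine on C8 and hydrogen on C1. The azimine has the same frame in both as well, a chain of three nitrogen atoms, N9, N7 and N2. N9 carries the formal negative charge and an acetyl group; N7, the central atom, carries the formal positive charge and a methyl group; N7 and N2 are joined by a double bond. Two bonds form in each reaction, N2-C8 and N9-C1, so the two ends of the chain close onto the two carbons of the alkyne. N2-N7 drops to a single bond, and the C8-C1 triple bond becomes a double bond. The one group that is changed is the substituent on N2: the difluoromethyl member has a difluoromethyl group there, the cyclopropyl member a cyclopropyl ring. That group sits directly on a reacting atom and stays there in the product. Each product is a neutral five-membered ring of N9, N7, N2, C8 and C1, with the acetyl group on N9, the methyl group on N7 and chlorine on C8.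

A barrier means, for both members, the height above the separated molecules; both kinds of energy rest on the geometries computed at B3LYP-D3(BJ)/def2-SVP, and the harmonic frequencies are computed there too; which barrier is the lower is said only for gaps over 1.0 kcal/mol; the numbers compared are barriers at B3LYP-D3(BJ)/def2-SVP in the gas phase; for the free energies every molecule counts as an ideal gas at 1 atm and 298.15 K; the free energy, unlike the electronic energy, counts that two separate molecules give up free motion to reach one saddle point.

The difluoromethyl member's barrier stands at 8.2 kcal/mol and the cyclopropyl member's at 7.2 kcal/mol in electronic energy; with 1.0 kcal/mol between the two, the barriers are too close to call.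

In free energy the calculation gives 19.3 kcal/mol for the difluoromethyl member and 21.2 kcal/mol for the cyclopropyl member: the difluoromethyl member has the lower one, by 1.9 kcal/mol.

Between electronic energy and free energy the two barriers move by +11.1 kcal/mol (the difluoromethyl member) and +14.0 kcal/mol (the cyclopropyl member); the gap, the cyclopropyl member's barrier less the difluoromethyl member's, goes from -1.0 kcal/mol to +1.9 kcal/mol: a move of 2.9 kcal/mol.

Across 532 counted pairs of 359 reactions in this class, the median size of a barrier's move is 13.1 kcal/mol, that of a gap's move 0.5 kcal/mol; 1.0 kcal/mol or less holds for eight of ten gaps; the order that is called in electronic energy, in 355 pairs, stands in free energy in 315, is turned round in 1 and is too close to call in 39; this pair is among those counted.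

As for a further pair of this class, the gap in free energy is estimated as the gap in electronic energy, plus or minus 1.0 kcal/mol in eight cases of ten; a barrier by itself moves by 13.1 kcal/mol in the median, at least twice as far as a gap (0.5 kcal/mol); what is counted is how the change of the kind of energy carries through a pair, not the error of the harmonic treatment.

Here the gap moves by 2.9 kcal/mol and so lies beyond the 1.0 kcal/mol that eight of ten keep; in electronic energy the two are too close to call; in free energy the difluoromethyl member has the lower barrier.

How often such an estimate holds was counted on some computed cases of the class; for further cases it may hold less often.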